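`CC(=O)[N-:6]/[N+:8](C)=[N:3]/C(F)F.FC(F)(F)[C:1]#[CH:2]>>CC(=O)[N:6]1[N:8](C)[N:3](C(F)F)[C:1](C(F)(F)F)=[CH:2]1`

`CC(=O)[N-:6]/[N+:8](C)=[N:3]/C(F)F.Cl[C:1]#[CH:2]>>CC(=O)[N:6]1[N:8](C)[N:3](C(F)F)[C:1](Cl)=[CH:2]1`

Taken from left to right as drawn, the one reaction is a 1,3-dipolar cycloaddition of an azimine to an alkyne and so is the other.

One group separates the two drawings: the trifluoromethyl member has a trifluoromethyl group on C1, and the chloro member has a chlorine atom on C1. The left-hand side of each reaction holds two separate molecules. One is the same azimine in both members, an open chain of three nitrogens. N6 bears an acetyl group and a negative charge, N8 bears a methyl group and a positive charge, and N3 bears a difluoromethyl group and is double-bonded to N8. The other molecule is a terminal alkyne, with C1 triple-bonded to C2 and a hydrogen on C2. The right-hand side holds one molecule, a five-membered ring of N6, N8, N3, C1 and C2, with no formal charges. Two bonds form: N3-C1 and N6-C2. N3-N8 drops to a single bond. C1-C2, triple on the left-hand side, is a double bond on the right-hand side. No pair of bonded atoms on the left-hand side is parted on the right-hand side. The changed group sits directly on C1, an atom whose bonds change, on both sides. On the left-hand side, C1 is the alkyne carbon that carries no hydrogen. On the right-hand side, C1 is the ring carbon bonded to N3 and double-bonded to C2.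

Structures are not part of the comparison: reactants and products are those optimised at B3LYP-D3(BJ)/def2-SVP for both levels; lower means more negative or less positive, and a lower member is named only where the two differ by more than 1.0 kcal/mol; the reaction energies compared are electronic ones, for the gas phase; either member's reaction energy is a difference between the separate, relaxed molecules of the two sides: right-hand side less left-hand side.

For the reaction energy at B3LYP/def2-SVP the calculation returns -68.4 kcal/mol for the trifluoromethyl member and -63.5 kcal/mol for the chloro member: the trifluoromethyl member is lower in reaction energy by 4.9 kcal/mol.

At B3LYP-D3(BJ)/def2-SVP, -76.4 kcal/mol is computed as the reaction energy of the trifluoromethyl member, -71.0 kcal/mol as that of the chloro member; the two differ by 5.4 kcal/mol, with the trifluoromethyl member the lower.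

The chloro member's reaction energy less the trifluoromethyl member's equals the energy of an exchange on paper, in which the chloro member's reaction runs forwards and the trifluoromethyl member's backwards.

The step from B3LYP/def2-SVP to B3LYP-D3(BJ)/def2-SVP changes the reaction energy of the trifluoromethyl member by -8.0 kcal/mol and that of the chloro member by -7.5 kcal/mol; that takes the difference from +4.9 kcal/mol to +5.4 kcal/mol: a change of 0.5 kcal/mol.

The count for this class covers 570 pairs built from 377 reactions: a reaction energy shifts by 8.0 kcal/mol in the median, a difference by 0.4 kcal/mol (sizes only); eight in ten differences change by 0.9 kcal/mol at most; 460 pairs can be ranked at B3LYP/def2-SVP, and at B3LYP-D3(BJ)/def2-SVP the ranking is unchanged in 424, reversed in none and lost, as too close, in 36; this pair is part of that count.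

If a further pair from the class is to be judged, the difference at B3LYP-D3(BJ)/def2-SVP can be put equal to the one at B3LYP/def2-SVP, a rule that is off by 0.9 kcal/mol or less eight times out of ten; the ranking is kept in 424 of 460 ranked pairs; one reaction energy alone shifts by 8.0 kcal/mol in the median, at least double the 0.4 kcal/mol of a difference; whether either level is right in itself, these counts do not say.

This pair's own difference changes by 0.5 kcal/mol between the two settings, within the rule's 0.9 kcal/mol; the trifluoromethyl member stays the lower member, at B3LYP/def2-SVP and at B3LYP-D3(BJ)/def2-SVP.

How often such an estimate holds was counted on some computed cases of the class; for further cases it may hold less often.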